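Read the labelled structures first: `N#Cc1ccc(/[CH:6]=[N+:5]2\CCC(=O)[N-:9]2)cc1.[CH2:7]=[O:2]>>N#Cc1ccc([C@H:6]2[N:5]3CCC(=O)[N:9]3[O:2][CH2:7]2)cc1`. C6 carries one hydrogen and a benzene ring with a cyano group at the position opposite. C6 is doubly bonded to N5, which has a positive formal charge. Next to N5 stands N9, with a negative formal charge and a bond to a carbonyl carbon. Both nitrogens belong to a five-membered ring that also holds two methylene groups and that carbonyl carbon. In the other partner, C7 is a methylene end doubly bonded to O2.

What changes between the two sides? Two bonds form, C6-C7 and N9-O2. C6-N5 drops to a single bond, and C7-O2 drops to a single bond. The drawn product has two five-membered rings that share the nitrogen-nitrogen bond.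

The step drawn here, read from left to right, is a 1,3-dipolar cycloaddition of an azomethine imine to a carbonyl group. This way round is one of two ways in which these two partners could add; calculation alone does not settle which way such partners take in an experiment.

How high does the saddle point stand? For a starting value, the level is ωB97M-V/def2-TZVP//B3LYP-D3(BJ)/def2-SVP in the gas phase, the energies are given in electronic energy and a barrier is counted from the separated molecules, unless something else is named. The saddle point carries a barrier of 16.0 kcal/mol in electronic energy above the separated molecules at ωB97M-V/def2-TZVP//B3LYP-D3(BJ)/def2-SVP in the gas phase.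

What becomes of that figure when the kind of energy changes? The first term to enter is zero-point energy, and with it the step has a barrier of 18.6 kcal/mol in electronic energy with zero-point energy above the separated molecules at ωB97M-V/def2-TZVP//B3LYP-D3(BJ)/def2-SVP in the gas phase. Enthalpy is the next kind, and the calculation places the saddle point at a barrier of 17.3 kcal/mol in enthalpy above the separated molecules at ωB97M-V/def2-TZVP//B3LYP-D3(BJ)/def2-SVP in the gas phase. Free energy follows, and its harmonic form yields a barrier of 31.0 kcal/mol in free energy (harmonic, 1 atm) above the separated molecules at ωB97M-V/def2-TZVP//B3LYP-D3(BJ)/def2-SVP in the gas phase. With the treatment of the low modes changed, the step has a barrier of 30.8 kcal/mol in free energy (low modes after Grimme, 1 atm) above the separated molecules at ωB97M-V/def2-TZVP//B3LYP-D3(BJ)/def2-SVP in the gas phase.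

Which reference does a free energy refer to? The standard state of a free energy for dissolved species is the reference concentration, a fixed number of moles per litre, at which each species is counted. On that reference the saddle point carries a barrier of 29.1 kcal/mol in free energy (harmonic, 1 M) above the separated molecules at ωB97M-V/def2-TZVP//B3LYP-D3(BJ)/def2-SVP in the gas phase. The low-mode form of the same reference gives a barrier of 28.9 kcal/mol in free energy (low modes after Grimme, 1 M) above the separated molecules at ωB97M-V/def2-TZVP//B3LYP-D3(BJ)/def2-SVP in the gas phase.

What do other levels give for the same structures? On the geometries optimised at B3LYP-D3(BJ)/def2-SVP, the saddle point's and those of the minima on both sides, the barrier in electronic energy above the separated molecules in the gas phase comes to 16.2 kcal/mol at B3LYP-D3(BJ)/def2-SVP, 15.9 kcal/mol at ωB97X-D/6-311+G(d,p), 14.5 kcal/mol at ωB97X-D/def2-SVP and 16.0 kcal/mol at ωB97M-V/def2-TZVP. Two of these levels can each be set against the one used for the geometries. For the first, in electronic energy in the gas phase, the change from B3LYP-D3(BJ)/def2-SVP to ωB97X-D/6-311+G(d,p)//B3LYP-D3(BJ)/def2-SVP moves the barrier, counted from the separated molecules, by 0.3 kcal/mol: the two values count as about the same. For the second, in electronic energy in the gas phase, the change from B3LYP-D3(BJ)/def2-SVP to ωB97X-D/def2-SVP//B3LYP-D3(BJ)/def2-SVP lowers the barrier, counted from the separated molecules, by 1.7 kcal/mol.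

Where does the step lead? The step comes with an 11.7 kcal/mol reaction energy in electronic energy between the minima at the two ends of the path at ωB97M-V/def2-TZVP//B3LYP-D3(BJ)/def2-SVP in the gas phase. The same step comes with a 21.7 kcal/mol reaction energy in electronic energy between the minima at the two ends of the path at B3LYP-D3(BJ)/def2-SVP in the gas phase.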